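Note to self on the furan plus chloroenone case. The forecaster could see the drawn structures, the list of bonds that change, the level and the medium; it had no energy, no length and no bond order from the calculation. The reaction is `CO[c:1]1[cH:3][cH:7]o[cH:2]1.CC(=O)/[CH:6]=[CH:4]/Cl>>CO[C:1]1=[CH:3][C@@H:7]2O[C@H:2]1[C@H:6](C(C)=O)[C@H:4]2Cl`. To fix the names: partner A is `CO[c:1]1[cH:3][cH:7]o[cH:2]1`, which bears C1, C2, C3 and C7, and partner B is `CC(=O)/[CH:6]=[CH:4]/Cl`, which bears C4 and C6. From the drawing, partner A is a five-membered ring with one ring oxygen and a methoxy group on C1. C2 and C7 are the two ring carbons next to the ring oxygen, and C2 is also joined to C1. Partner B carries the acetyl group on C6 and the chlorine on C4. C7-C4 forms and C2-C6 forms, and the product has an oxygen bridge from C2 to C7. The reacting atoms form a ring of six atoms at the saddle point, which is endo and has the acetyl carbonyl group s-cis to the reacting C4-C6 double bond.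

Now the forecast. The forecaster reasoned that the methoxy group pushes electron density mainly onto C2, so that C2 should be the nucleophilic end of the ring. It thought that the acetyl group makes C4 the electrophilic end, but that the chlorine would hand some density back and mute this polarization. Since C2 meets C6 and the less activated C7 meets C4, the forecaster expected the two bonds to develop at unequal rates. It expected C2-C6 to be the shorter contact at the saddle point and C7-C4 the longer one. Both distances were expected to lie between a van der Waals contact and a finished bond, so the forecaster guessed a central transition state. On the barrier, the forecaster argued that a furan should be a reluctant diene, that the two substituents would close the frontier gap, and that joining two gas-phase molecules would add an entropic cost.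

On to the computed geometry. The optimised saddle point has C7-C4 measuring 1.93 Å at the transition state. The forecast of 2.40 Å for C7-C4 was 0.47 Å too long. The other contact comes out with C2-C6 measuring 2.48 Å. For this distance, the forecast of 2.20 Å for C2-C6 was 0.28 Å too short. For reference, the finished bonds show C7-C4 measuring 1.56 Å at the product end of the path and C2-C6 measuring 1.59 Å.

Next question: how far have the two bonds come? A convention to note: the bond orders are of Wiberg's kind, in the IAO basis and the charges are IAO charges, at B3LYP-D3(BJ)/def2-SVP. In these terms, C7-C4 has covered 56% of the way to its product bond order at the transition state, and C2-C6 has covered 27% of the way to its product bond order. As an average, the two forming bonds have made 42% of their change in bond order on average. Regarding the position on the path: the blind forecast that the transition state would be central holds: the transition state is central.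

Charge flow between the fragments is worth a line too: partner A has given up 0.24 e of charge at the transition state. The frontier orbitals of the separate molecules give a gap of 3.9 eV from the HOMO of partner A to the LUMO of partner B at B3LYP-D3(BJ)/def2-SVP.

Finally the energies. Convention: barriers are counted from the separated molecules; unless something else is named they are given in free energy (low modes after Grimme, 1 atm), in the gas phase, at ωB97M-V/def2-TZVP//B3LYP-D3(BJ)/def2-SVP. The split of the electronic barrier goes like this: the 19.4 kcal/mol of electronic energy to distort partner A, the 16.3 kcal/mol of electronic energy to distort partner B and the electronic interaction energy of -26.9 kcal/mol between them add up to the barrier of 8.8 kcal/mol in electronic energy above the separated molecules at B3LYP-D3(BJ)/def2-SVP in the gas phase. The reaction as a whole has a -3.1 kcal/mol reaction energy in free energy (low modes after Grimme, 1 atm) between the separate, relaxed molecules of the two sides at ωB97M-V/def2-TZVP//B3LYP-D3(BJ)/def2-SVP in the gas phase. The climb itself is a barrier in free energy (low modes after Grimme, 1 atm) above the separated molecules at ωB97M-V/def2-TZVP//B3LYP-D3(BJ)/def2-SVP in the gas phase that comes to 29.6 kcal/mol. Here the blind forecast of 25.0 kcal/mol for the barrier in free energy (low modes after Grimme, 1 atm) above the separated molecules at ωB97M-V/def2-TZVP//B3LYP-D3(BJ)/def2-SVP in the gas phase was 4.6 kcal/mol too low.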